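In `C/[N+:8]([CH2-:7])=[CH:5]\[C:4](C)=O.C/[CH:6]=[CH:1]/OC(F)(F)F>>C[N:8]1[CH2:7][C@H:6](C)[C@@H:1](OC(F)(F)F)[C@@H:5]1[C:4](C)=O` the dipole runs from the methylene end C7 over N8 to C5, and C5 carries an acetyl group, with its carbonyl carbon C4 bonded directly to that atom. In `C=C/[CH:5]=[N+:8](\C)[CH2-:7].C/[CH:6]=[CH:1]/OC(F)(F)F>>C=C[C@H:5]1[N:8](C)[CH2:7][C@@H:6](C)[C@@H:1]1OC(F)(F)F` the atoms of the dipole are the same, and C5 carries a vinyl group. The partner in both reactions is `C/[CH:6]=[CH:1]/OC(F)(F)F`, with a methyl group on C6 and a trifluoromethoxy group on C1. Two bonds form, C5-C1 and C7-C6, and a ring of five atoms closes around N8. The group that varies therefore stands on an atom that gains a bond.

Which member should have the lower barrier? The forecaster reasoned that the enol ether would be rich at C6, and that the ylide's empty orbital would matter against such a partner. It reasoned that an acetyl group would pull the ylide's negative charge into its carbonyl and lower that orbital. The forecaster reasoned that a vinyl group would extend conjugation and offer no polar pull. The forecaster expected the improved orbital match to outweigh the conjugation that the acetyl ylide would give up. The forecaster concluded that the acetyl member would have the lower barrier, and it guessed a definite size for the gap.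

One convention comes in here: unless the sentence names something else, read every energy as electronic energy at ωB97M-V/def2-TZVP on geometries from B3LYP-D3(BJ)/def2-SVP in the gas phase and every barrier as measured from the separated molecules. On the direction, the blind forecast that the acetyl member would have the lower barrier does not hold: the barrier in electronic energy above the separated molecules at ωB97M-V/def2-TZVP//B3LYP-D3(BJ)/def2-SVP in the gas phase for the vinyl member, 0.8 kcal/mol, is lower than that for the acetyl member, 6.3 kcal/mol. The blind forecast of 3.0 kcal/mol for the gap by which the acetyl member would lie below the other, both barriers taken in electronic energy above the separated molecules at ωB97M-V/def2-TZVP//B3LYP-D3(BJ)/def2-SVP in the gas phase, came out 8.5 kcal/mol too large.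

What, then, separates the two barriers? From one member to the other, the barrier in electronic energy above the separated molecules at ωB97M-V/def2-TZVP//B3LYP-D3(BJ)/def2-SVP in the gas phase of the acetyl member lies 5.5 kcal/mol above that of the vinyl member. Beside these values stands a second pair: the barrier in electronic energy above the separated molecules at B3LYP-D3(BJ)/def2-SVP in the gas phase for the vinyl member, -2.5 kcal/mol, is lower than that for the acetyl member, 0.9 kcal/mol.

Where does each step end? The reaction energy in electronic energy between the separate, relaxed molecules of the two sides at ωB97M-V/def2-TZVP//B3LYP-D3(BJ)/def2-SVP in the gas phase for the acetyl member, -60.5 kcal/mol, is higher than that for the vinyl member, -70.9 kcal/mol.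

What do the two transition states look like? The acetyl member's is endo, with its carbonyl group s-cis. Endo and exo go by the alkene's methyl group here, and not by its ether group. The vinyl member's is endo. For the electronic side, the charges are IAO charges and the bond orders are of Wiberg's kind, in the IAO basis, at B3LYP-D3(BJ)/def2-SVP. In this pair, the transition state is early in both members. On progress and evenness, the two members are about the same in the mean share of their change in bond order that the two forming bonds have made and the synchronicity, all at the transition state.

What differs at the atoms of the new bonds? The varied group stands on C5, and the bond to ask about is C5-C1. At the substituted end, the charge on C5 at the transition state of the acetyl member, -0.18 e, is more negative than that at the transition state of the vinyl member, -0.13 e. Across the forming bond, the charge on C1 at the transition state of the vinyl member, -0.03 e, is more negative than that at the transition state of the acetyl member, 0.00 e.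

The other new bond is C7-C6. On the alkene's side of it, the charge on C6 at the transition state of the vinyl member, -0.15 e, is more positive than that at the transition state of the acetyl member, -0.19 e. At the methylene end of the dipole, the charge on C7 at the transition state of the vinyl member, -0.26 e, is more negative than that at the transition state of the acetyl member, -0.20 e.

And the charge on C7 at the transition state, does it go with the barrier?

In this pair the lower barrier in electronic energy above the separated molecules at ωB97M-V/def2-TZVP//B3LYP-D3(BJ)/def2-SVP in the gas phase goes with the more negative charge on C7 at the transition state.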